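`COC(=O)[C:2](C)=[N+:6]=[N-:7].COC[C:5](C)=[S:1]`

The ring in which the bonds change has five atoms, C2, N6, N7, C5 and S1, and the reaction that builds it is `COC(=O)[C:2](C)=[N+:6]=[N-:7].COC[C:5](C)=[S:1]>>COC[C@@:5]1(C)[N:7]=[N:6][C@:2](C)(C(=O)OC)[S:1]1`. The step drawn here, read from left to right, is a 1,3-dipolar cycloaddition of a diazo compound to a thiocarbonyl group. Partner A is `COC(=O)[C:2](C)=[N+:6]=[N-:7]`, which bears C2, N6 and N7, and partner B is `COC[C:5](C)=[S:1]`, which bears S1 and C5. Two bonds form, C2-S1 and N7-C5. C2-N6 drops to a single bond, and S1-C5 drops to a single bond. C2 carries a methyl group and the ester group, C5 carries a methyl group and a methoxymethyl group, and neither carbon bears a hydrogen.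

Do the two new bonds grow in one go, or does one close well ahead of the other? Where between the partners and the ring does the saddle point lie? Which partner gives electrons, and what does it cost to bend each one into shape?

On the first of these, the path has a single stage. The optimised transition state has lengths of 2.48 Å for C2-S1 and 2.15 Å for N7-C5 at the transition state. The finished ring has a C2-S1 distance of 1.86 Å at the product end of the path and an N7-C5 distance of 1.48 Å.

Now the bonding at the saddle point. Charges are IAO charges and bond orders are Wiberg bond orders in the IAO basis, at B3LYP-D3(BJ)/def2-SVP. How far has each new bond come? C2-S1 has covered 33% of the way to its product bond order at the transition state, and N7-C5 has covered 35% of the way to its product bond order. The bond order of C2-S1 at the transition state, 0.31, and that of N7-C5, 0.34, are about the same. At the transition state, N7-C5 and C2-S1 are about equally far along, and along the path N7-C5 and C2-S1 change together. The two drawn double bonds that give way stand at a C2-N6 bond order of 1.28 at the transition state and an S1-C5 bond order of 1.48. As for the place of the saddle point on the path, the transition state is early.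

On the question of electrons, the frontier orbitals of the two partners are the place to look. The gap from the HOMO of partner A to the LUMO of partner B at B3LYP-D3(BJ)/def2-SVP, 4.3 eV, and the gap from the HOMO of partner B to the LUMO of partner A at B3LYP-D3(BJ)/def2-SVP, 4.1 eV, are about the same.

Now the climb itself. Unless something else is named, barriers are counted from the complex of the two partners and given in enthalpy, in the gas phase, at ωB97M-V/def2-TZVP//B3LYP-D3(BJ)/def2-SVP. The calculation gives a barrier of 10.3 kcal/mol in enthalpy above the complex of the two partners at ωB97M-V/def2-TZVP//B3LYP-D3(BJ)/def2-SVP in the gas phase.

Bending the two partners into their saddle-point shapes has a price. The electronic distortion energy of partner A at B3LYP-D3(BJ)/def2-SVP in the gas phase, 16.2 kcal/mol, is larger than that of partner B, 6.6 kcal/mol. Set against that is an electronic interaction energy of -21.3 kcal/mol between the two distorted partners at the transition state at B3LYP-D3(BJ)/def2-SVP in the gas phase.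

Where does the step end? It closes with a -23.8 kcal/mol reaction energy in enthalpy between the minima at the two ends of the path at ωB97M-V/def2-TZVP//B3LYP-D3(BJ)/def2-SVP in the gas phase.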